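Given `CC[O-:2].C[S+:3](C)[CH2:5]C1CC1>>CC[O:2][CH2:5]C1CC1.C[S:3]C`, the forecaster pictured the oxygen anion attacking the methylene carbon from the side opposite the sulfur. The step drawn here, read from left to right, is a bimolecular nucleophilic substitution at an onium salt by an anion. Partner A is `CC[O-:2]`, which bears O2, and partner B is `C[S+:3](C)[CH2:5]C1CC1`, which bears S3 and C5.

What can be read off the drawings? O2 sits at the end of an ethyl group and carries the negative charge. S3 carries the positive charge and holds two methyl groups and the methylene carbon C5. C5 in turn is attached to a cyclopropane ring of three carbon atoms. O2-C5 forms and C5-S3 breaks, so the right-hand side shows an ether and dimethyl sulfide, two molecules with no charge.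

How would the transition state look from the structures alone? The forecaster judged ethoxide a strong nucleophile and the sulfonium a good leaving group. It reasoned that an anion and a cation giving neutral molecules should make the step clearly exergonic. From these points the forecaster concluded that the transition state should come early. The oxygen-carbon distance should still be long. The carbon-sulfur bond should be only modestly stretched.

And how high would the barrier be? The forecaster argued that loss of favourable electrostatics and desolvation of the ethoxide should raise the cost of this ion-ion substitution.

Now the calculation, beginning with the geometry. What kind of point is the top of the path? The path has a single stage, and the transition state on it has a single imaginary frequency of 425i cm-1. Of the stretching of the two forming and breaking bonds in the imaginary mode, O2-C5 makes up 51%.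

Where do the two bonds stand? In the product the ether linkage gives the yardstick, O2-C5 at 1.43 Å at the product end of the path. The optimised structure of the transition state has O2-C5 at 2.31 Å at the transition state. Here the forecast of 2.15 Å for O2-C5 came out 0.16 Å too short.

For the bond to sulfur the starting yardstick is C5-S3 at 1.84 Å at the reactant end of the path. In the transition state the computed geometry shows C5-S3 at 2.24 Å at the transition state. The forecast of 2.25 Å for C5-S3 came out 0.01 Å too long, which counts as a hit.

The bond orders are of Wiberg's kind, in the IAO basis and the charges are IAO charges, at B3LYP-D3(BJ)/ma-def2-SVP (with p functions on hydrogen). On that scale, how far has each bond changed? The transition state carries an O2-C5 bond order of 0.25 at the transition state and a C5-S3 bond order of 0.54. Against the two ends of the path, O2-C5 stands at 24% of its change in bond order, and C5-S3 stands at 43% of its change in bond order. On average the two forming and breaking bonds stand at 33% of their change in bond order, and the structure has a synchronicity of 0.72 at the transition state. As to the look of the transition state, the blind forecast that the transition state would be early holds: the transition state is early.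

Where has the charge gone at this point? Partner A has given up 0.23 e of charge at the transition state, and partner B has taken up 0.23 e of charge at the transition state. Inside partner B the calculation shows S3 with a charge of 0.71 e at the reactant end of the path, then S3 with a charge of 0.40 e at the transition state. On partner A it has O2 with a charge of -0.91 e at the reactant end of the path, then O2 with a charge of -0.84 e at the transition state.

Which pair of frontier orbitals lies closest in energy? The gap from the HOMO of partner A to the LUMO of partner B at B3LYP-D3(BJ)/ma-def2-SVP (with p functions on hydrogen), 4.5 eV, is smaller than the gap from the HOMO of partner B to the LUMO of partner A at B3LYP-D3(BJ)/ma-def2-SVP (with p functions on hydrogen), 9.0 eV.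

Energies come next. The setting, unless another is named: free energy (low modes after Grimme, 1 M), ωB97M-V/def2-TZVP//B3LYP-D3(BJ)/ma-def2-SVP (with p functions on hydrogen), a conductor-like polarizable continuum model of acetonitrile, with a barrier measured from the separated molecules; the geometries were optimised in that medium too. What does reaching this geometry cost each partner? The electronic distortion energy of partner A at B3LYP-D3(BJ)/ma-def2-SVP (with p functions on hydrogen) in a conductor-like polarizable continuum model of acetonitrile, 0.1 kcal/mol, is smaller than that of partner B, 14.8 kcal/mol. Against that stands an electronic interaction energy of -8.8 kcal/mol between the two distorted partners at the transition state at B3LYP-D3(BJ)/ma-def2-SVP (with p functions on hydrogen) in a conductor-like polarizable continuum model of acetonitrile.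

Where does the step end overall? From the two reactants to the two products the calculation arrives at a reaction energy of -44.8 kcal/mol at ωB97M-V/def2-TZVP//B3LYP-D3(BJ)/ma-def2-SVP (with p functions on hydrogen) in a conductor-like polarizable continuum model of acetonitrile, in free energy (low modes after Grimme, 1 M), between the separate, relaxed molecules of the two sides.

How high is the barrier? Level after level on the same structures (the saddle point and the minima on both sides, from B3LYP-D3(BJ)/ma-def2-SVP (with p functions on hydrogen)), the barrier in free energy (low modes after Grimme, 1 M) above the separated molecules in a conductor-like polarizable continuum model of acetonitrile reads 15.7 kcal/mol at B3LYP-D3(BJ)/ma-def2-SVP (with p functions on hydrogen), 14.4 kcal/mol at B3LYP-D3(BJ)/def2-TZVP, 18.0 kcal/mol at M06-2X/def2-TZVP, 17.0 kcal/mol at PBE0-D3(BJ)/def2-TZVP and 17.9 kcal/mol at ωB97M-V/def2-TZVP. The blind forecast of 14.0 kcal/mol for the barrier in free energy (low modes after Grimme, 1 M) above the separated molecules at ωB97M-V/def2-TZVP//B3LYP-D3(BJ)/ma-def2-SVP (with p functions on hydrogen) in a conductor-like polarizable continuum model of acetonitrile came out 3.9 kcal/mol too low.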